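Let us put both structures on the board and read them slowly. The reactant is `CO/[CH:9]=[CH:6]\[CH:7]=[CH:3]/[CH:5]=[CH2:8]`, an open chain of six labelled carbons with three double bonds drawn along it. The methoxy group sits on C9, at one end of the chain. The other end, C8, is a plain methylene carbon that bears nothing but hydrogen. Between the two ends come C6, C7, C3 and C5, each with one hydrogen. The product is `CO[C@H:9]1[CH2:8][CH:5]=[CH:3][CH:7]=[CH:6]1`, a six-membered ring in which C9 still carries the methoxy group and is now joined to C8.

What has to happen can be read off the drawings. C8-C9 forms, and this closes the ring. C8-C5 drops to a single bond, and so do C3-C7 and C6-C9. C5-C3 rises to a double bond, and C7-C6 does as well. That makes six bonds that change, one round the whole ring, and no atom leaves or arrives.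

Now our questions. Does the path run through any intermediate, or is it a single passage? Where on that passage does the transition state lie? How long is C8-C9 there, and how high is the energy? And what is left to do near the product end?

On the shape of the path, the calculation says that the path runs in one stage.

We need two conventions on the board for what comes next. For the bonds, the bond orders are of Wiberg's kind, in the IAO basis. For the energies, unless something else is named, an energy here is an electronic energy at B3LYP-D3(BJ)/def2-SVP in the gas phase, and a barrier is counted from the minimum at the reactant end of the path.

Now we walk along from the reactant end and stop at the top. The thing to look at there is the gap between the methylene carbon and the carbon that bears the methoxy group, which is the only place where atoms unconnected in the reactant become connected. The calculation finds that at 43% of the stretch of the path in which the bonds change the electronic energy at B3LYP-D3(BJ)/def2-SVP in the gas phase is 23.6 kcal/mol above the minimum at the reactant end of the path, with C8-C9 at 2.25 Å (bond order 0.41). As for where this stands among the bond changes, judged by how far the bond changes have come, the transition state is central.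

This point gives the height of the path itself, which the calculation puts as a barrier of 23.6 kcal/mol in electronic energy above the minimum at the reactant end of the path at B3LYP-D3(BJ)/def2-SVP in the gas phase. On the same geometries, the second method gives a barrier of 26.1 kcal/mol in electronic energy above the minimum at the reactant end of the path at ωB97M-V/def2-TZVP//B3LYP-D3(BJ)/def2-SVP in the gas phase.

Next we go on toward the product end. The same pair of atoms is what we watch again, and beside it the energy relative to the open chain. How close is the ring to being a ring of ordinary single and double bonds at that stage? Close to the end of the stretch, the calculation finds that at 95% of the stretch of the path in which the bonds change the electronic energy at B3LYP-D3(BJ)/def2-SVP in the gas phase is -3.9 kcal/mol above the minimum at the reactant end of the path, with C8-C9 at 1.74 Å (bond order 0.92).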